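In `C[O:5]/[C:1](C)=N\[CH:4]=[CH2:8]>>C[O:5][CH2:8][CH:4]1N=[C:1]1C`, with C1-C4 and C8-O5 to form and C1-O5 to break, what is the step, and how high is its barrier? The bonds that change in this step: a carbon-carbon bond forms, a carbon-oxygen bond forms, a carbon-oxygen bond breaks and a carbon-carbon double bond becomes a single bond; the members of its class, steps that start from one molecule, drawn from a public data set and recomputed here, share this pattern. Of a structure only the changing bonds, and which of them have an atom in common, decide on membership; 10 non-hydrogen atoms is the largest member's size. The reactant is a single open-chain molecule. C1 carries a methyl group and the methoxy oxygen O5, and a double bond ties it to the nitrogen. That nitrogen bears a vinyl group, whose inner carbon C4 has one hydrogen and whose methylene end is C8. O5 carries a methyl group of its own and takes it along from C1 to C8. C4-C8 drops to a single bond. The new bond C1-C4 joins the two carbons attached to the nitrogen. At the saddle point the reacting atoms C1, C4, C8 and O5 form a ring of four atoms. New in the product is a three-membered ring of C1, C4 and the nitrogen, an azirine. In that ring C1 bears the methyl group, and C4 bears one hydrogen and a methoxymethyl side chain made of C8 and the methoxy group. Both barriers are electronic energies in the gas phase, counted from the minimum at the reactant end of the path, on geometries from B3LYP-D3(BJ)/def2-SVP. This step's barrier reads 95.6 kcal/mol at B3LYP-D3(BJ)/def2-SVP and 95.4 kcal/mol at ωB97M-V/def2-TZVP, a move by -0.2 kcal/mol. That move has a median of +0.1 kcal/mol in its class (125 steps computed alike) and runs from -1.9 kcal/mol to +3.1 kcal/mol in eight of ten: this step lies inside that span. In the median the class hardly moves, by +0.1 kcal/mol: what matters is the allowance; for a next step computed alike expect the barrier at ωB97M-V/def2-TZVP within 3.0 kcal/mol of its barrier at B3LYP-D3(BJ)/def2-SVP plus the class's median: the sum lay that near in eight of ten or more of the steps counted. With nothing added this step's barriers at B3LYP-D3(BJ)/def2-SVP and at ωB97M-V/def2-TZVP lie 0.2 kcal/mol apart; adding the median gives 95.7 kcal/mol and leaves 0.3 kcal/mol: within the allowance; for this one step adding the median widens the miss. This step is one of the 125 steps counted.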